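`CN(C)C(=O)[C@:9]1(C)[CH2:5][O:7][C:4]1=O>>CN(C)C(=O)[C:9](C)=[C:4]=O.[CH2:5]=[O:7]`

`C[C@:9]1(c2ccncc2)[CH2:5][O:7][C:4]1=O>>C[C:9](c1ccncc1)=[C:4]=O.[CH2:5]=[O:7]`

The two reactions shown share their class: either one, taken from left to right as drawn, is a [2+2] cycloreversion of a beta-lactone to a ketene and a carbonyl compound.

The same in the dimethylcarbamoyl member and the 4-pyridyl member: the left-hand side is one molecule, a beta-lactone with a four-membered ring, and the right-hand side is two molecules, a ketene and a carbonyl compound. The ring runs C9, C5, O7, C4 and closes back on C9. C4 also carries the lactone's carbonyl oxygen, and C9 carries a methyl group. On the right-hand side the ketene holds C9 and C4, and the carbonyl compound holds C5 and O7. C9-C5 breaks and O7-C4 breaks, so the ring is gone. C9-C4 rises to a double bond, and C5-O7 rises to a double bond.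

The one changed group sits on C9. In the dimethylcarbamoyl member it is joined to C9 through its carbonyl carbon, with the nitrogen and that atom's two methyl groups beyond this carbon. In the 4-pyridyl member it is a pyridine ring, joined to C9 through the ring carbon para to the ring nitrogen. On each side of both reactions the group stands directly on C9, an atom whose bonds change: a ring atom on the left-hand side, the ketene carbon double-bonded to C4 on the right-hand side.

Reaction energies are ranked with their signs, the more negative being the lower, and not ranked at 1.0 kcal/mol or less apart; either member's reaction energy is a difference between the separate, relaxed molecules of the two sides: right-hand side less left-hand side; structures are not part of the comparison: reactants and products are the gas-phase ones in both media; the four reaction energies are electronic energies, computed at B3LYP-D3(BJ)/def2-SVP.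

For the reaction energy in the gas phase the calculation returns 35.5 kcal/mol for the dimethylcarbamoyl member and 33.9 kcal/mol for the 4-pyridyl member: the 4-pyridyl member is lower in reaction energy by 1.6 kcal/mol.

In a conductor-like polarizable continuum model of acetonitrile the reaction energy of the dimethylcarbamoyl member is 34.6 kcal/mol and that of the 4-pyridyl member 34.0 kcal/mol; neither is named as the lower, since 0.6 kcal/mol is too close to call.

The 4-pyridyl member's reaction energy less the dimethylcarbamoyl member's equals the energy of an exchange on paper, in which the 4-pyridyl member's reaction runs forwards and the dimethylcarbamoyl member's backwards.

Putting the conductor-like model of acetonitrile in place of the gas phase shifts the dimethylcarbamoyl member's reaction energy by -0.9 kcal/mol and the 4-pyridyl member's by +0.1 kcal/mol; the difference was -1.6 kcal/mol and becomes -0.6 kcal/mol: a change of 1.0 kcal/mol.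

For this class the count runs over 170 pairs, which draw on 138 reactions: by size, reaction energies shift by 0.4 kcal/mol in the median and differences change by 0.5 kcal/mol; eight in ten differences change by no more than 1.0 kcal/mol; a lower member is named in the gas phase in 136 pairs; in the conductor-like model of acetonitrile that member stays lower in 129, gives way in none, and the call is too close in 7; this pair was itself counted.

If a further pair from the class is to be judged, no correction is applied: the difference in the gas phase is taken over in the conductor-like model of acetonitrile, and eight times out of ten that misses by 1.0 kcal/mol or less; the lower member stays the lower in 129 of 136 pairs that can be ranked; single reaction energies are shifted no more than differences in this class: 0.4 kcal/mol against 0.5 kcal/mol in the median; what is measured is the change of medium, not the error of the continuum model.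

Held against that rule, this pair's difference changes by 1.0 kcal/mol, within the rule's 1.0 kcal/mol; the 4-pyridyl member lies lower in the gas phase, while in the conductor-like model of acetonitrile no lower member can be named.

How often such an estimate holds was counted on some computed cases of the class; for further cases it may hold less often.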